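`COC[C:8](COC)=[S+:1][O-:9].C[C:7]#[CH:6]>>COC[C:8]1(COC)[S:1][O:9][C:7](C)=[CH:6]1`

`C[C:8](C)=[S+:1][O-:9].C[C:7]#[CH:6]>>C[C:8]1(C)[S:1][O:9][C:7](C)=[CH:6]1`

One class holds both reactions shown: taken from left to right as drawn, either one is a 1,3-dipolar cycloaddition of a sulfine (a thiocarbonyl oxide) to an alkyne.

The methoxymethyl member and the methyl member share one left-hand partner, the alkyne, whose triple bond C6-C7 carries a hydrogen on C6 and a methyl group on C7. Beside it stands in each case a sulfine, in which C8 is doubly bonded to S1 and S1 is singly bonded to O9, with a formal positive charge on S1 and a formal negative charge on O9. The right-hand side of each reaction is one neutral molecule holding a five-membered ring of S1, O9, C7, C6 and C8. Two bonds form, C8-C6 and O9-C7, and these close the ring. C8-S1 drops to a single bond, C6-C7 is a double bond on the right-hand side, and the two formal charges are gone. No pair of atoms bonded on the left-hand side is parted on the right-hand side. The change from one member to the other lies in the groups on C8: two methoxymethyl groups in the methoxymethyl member, two methyl groups in the methyl member. On the left-hand side these groups stand on the sulfine carbon C8, and on the right-hand side on the ring atom C8, which is bonded to S1 and C6. On both sides they sit directly on an atom whose bonds change.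

Lower means further towards the negative; at 1.0 kcal/mol or less apart, two reaction energies are too close to call; right-hand side less left-hand side, taken between the separate, relaxed molecules of the two sides: that is either member's reaction energy; only the medium changes; the reaction energies stay electronic and at B3LYP-D3(BJ)/def2-SVP; the structures of reactants and products were optimised once, in the gas phase, and both media use them. In the gas phase, -66.3 kcal/mol is computed as the reaction energy of the methoxymethyl member, -59.7 kcal/mol as that of the methyl member: a difference of 6.6 kcal/mol, and the methoxymethyl member lies lower. For the reaction energy in a conductor-like polarizable continuum model of toluene the calculation returns -63.4 kcal/mol for the methoxymethyl member and -56.7 kcal/mol for the methyl member; the difference comes to 6.7 kcal/mol, and the lower value belongs to the methoxymethyl member. On paper, the methyl member's reaction forwards and the methoxymethyl member's backwards add up to an exchange, whose energy is the methyl member's reaction energy less the methoxymethyl member's. Putting the conductor-like model of toluene in place of the gas phase shifts the methoxymethyl member's reaction energy by +2.9 kcal/mol and the methyl member's by +3.0 kcal/mol; that takes the difference from +6.6 kcal/mol to +6.7 kcal/mol: a change of 0.1 kcal/mol. For this class the count runs over 566 pairs, which draw on 461 reactions: by size, reaction energies shift by 2.5 kcal/mol in the median and differences change by 0.3 kcal/mol; eight in ten differences change by no more than 0.5 kcal/mol; ranking is possible in the gas phase for 435 pairs: in the conductor-like model of toluene the ranking comes out the same in 422, opposite in none, too close to call in 13; this pair is part of that count. Looking ahead to the next pair of this class, the difference in the gas phase serves as the estimate in the conductor-like model of toluene, to within 0.5 kcal/mol eight times out of ten; the lower member stays the lower in 422 of 435 pairs that can be ranked; single reaction energies are shifted at least twice as much, 2.5 kcal/mol against 0.3 kcal/mol in the median; the accuracy of the continuum model is not what these counts test. In this pair the difference changes by 0.1 kcal/mol, within the rule's 0.5 kcal/mol; in the gas phase as in the conductor-like model of toluene, the lower reaction energy belongs to the methoxymethyl member.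

How often such an estimate holds was counted on some computed cases of the class; for further cases it may hold less often.

The def2-SVP basis is too small for the bonds of oxidised sulfur. B3LYP-D3(BJ)/def2-SVP puts the gas-phase reaction energies too low: on the same geometries ωB97M-V/def2-TZVP gives -55.7 kcal/mol for the methoxymethyl member and -48.9 kcal/mol for the methyl member.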